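Look at what is drawn on the board today: `Clc1ncc(/[CH:3]=[CH:5]/S(=O)(c2ccccc2Cl)=O)cc1.[cH:8]1[cH:7][cH:2]o[cH:6]1>>[CH:8]1=[CH:7][C@H:2]2[C@H:5](S(c3ccccc3Cl)(=O)=O)[C@@H:3](c3ccc(Cl)nc3)[C@@H:6]1O2`. The reaction is a Diels-Alder reaction.

On the left you have the substrate. Its double bond joins C5 and C3. C5 carries the sulfonyl group with its chlorinated phenyl ring, and C3 carries the chloropyridyl ring. Beside it stands the furan, a five-membered ring with one oxygen. What has to change? Two bonds form, C3-C6 and C5-C2. C5-C3 becomes single, and so do C6-C8 and C7-C2, while C8-C7 turns into a double bond. In the product the ring oxygen bridges C2 and C6.

Now put yourself in the place of somebody with no numbers. The forecaster saw the drawings, the bonds that change, the method and what was asked, but no number. How high should the barrier be? The forecaster reasoned that furan would be a reluctant diene because the reaction gives up its aromatic stabilisation. It thought that the sulfonyl group would lower the acceptor orbital of the alkene, but that it would activate less strongly than a conjugated carbonyl group. The forecaster argued that some conjugation with the ring on C3 would be lost as that carbon pyramidalised. It judged that the chloropyridyl ring would offset this slightly by making the alkene a better acceptor. From these points the forecaster concluded with a single value for the barrier.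

And the two new bonds? The forecaster expected them to be uneven at the saddle point. It reasoned that the sulfonyl group would polarise the alkene, with C3 as the electrophilic end and negative charge building on C5. The forecaster concluded that C6 should attack C3 first, so that C3-C6 would be the shorter forming bond. It judged that the pyridyl ring would compete weakly with this polarisation, so the unevenness should stay moderate.

Now turn to the calculation. Energies and structures were taken from the neural network potential OrbMol v2. The potential approximates ωB97M-V with def2-TZVPD. A small network taught on similar steps at the potential's target DFT level corrected both geometries and energies. The scale is gas-phase electronic energy, from the separated molecules.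

What is the barrier? The calculation arrives at a barrier of 17.2 kcal/mol. The blind forecast of 17.0 kcal/mol for the barrier turned out 0.2 kcal/mol too low. And the step as a whole? Here you get a reaction energy that comes to -16.0 kcal/mol between the separate, relaxed molecules of the two sides. A single initial conformer lies behind the barrier.

Next, take the bonds that the reactants bring with them. Charges and Wiberg bond orders were computed with GFN2-xTB. In the substrate's part of the saddle point you find a C5-C3 bond order of 1.44 at the saddle point. The furan's part has a C6-C8 bond order of 1.31, a C8-C7 bond order of 1.55 and a C7-C2 bond order of 1.29. What about the new bonds? The same structure has a C3-C6 bond order of 0.33 and a C5-C2 bond order of 0.37.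

Now for the lengths. For scale, the product has C3-C6 measuring 1.56 Å at the product end and C5-C2 measuring 1.56 Å at the end of the path. And the transition state? The computed structure has C3-C6 at 2.14 Å in the transition structure. The guess of 2.07 Å for C3-C6 turned out 0.07 Å too short. The other forming bond comes out with C5-C2 at 2.11 Å at the transition state. The forecast of 2.38 Å for C5-C2 came out 0.27 Å too long. The sulfonyl group on the alkene lies away from the diene (exo), and the other approach is not told here.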